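Every bond of the molecule survives this step, and a single drawing serves both ends: `COc1sn[c:4]([NH:5][C:7]([C:1](c2cn(C(C)C)c3ccccc23)=[O:2])=[O:3])[n:6]1`. The step is a rotation around the carbon-nitrogen bond in an N-aryl amide. The amide nitrogen N5 carries H5 and joins C4 of an aromatic thiadiazole ring. That ring holds N6 beside C4, a second ring nitrogen on the other side of C4, and a sulfur atom; a methoxy group sits on the ring carbon between sulfur and N6. Behind both energies and geometries stands OrbMol v2, which is a neural network potential. On the other end of the axis, the carbonyl carbon C7 carries O3 and bonds directly to C1, a neighbouring carbonyl carbon with its own oxygen, O2. C1 in turn sits on the indole, at the ring carbon one atom removed from the indole nitrogen, and that nitrogen bears an isopropyl group. The axis is flanked by O3 and C1 on the carbonyl end and by H5 and C4 on the nitrogen end, with a ring system at each far end of the chain.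

The drawing leaves several matters open. Which group on N5 shares the side of O3 at each end of the motion? How far do the dihedral angles travel? Does N5 keep its shape on the way over the top, and how far does C7-N5 stretch? What becomes of the contact between H5 and O2, which are linked through the chain of N5, C7 and C1? Do the bonds on either flank of the axis stay still? How much energy does the passage take?

The side of O3 is held by C4 in the form it leaves and by H5 in the form it reaches. In the form it leaves the dihedral angle O3-C7-N5-H5 is about 175°, at the saddle point 125°, in the form it reaches about 10°. The dihedral angle O3-C7-N5-C4 is about 0° in the form it leaves, -109° at the saddle point and about -165° in the form it reaches. At the transition state both groups on N5 lean away from O3, one on each face of the carbonyl plane. At the transition state the angle sum at N5 comes to about 335°; it is 360° in the form it leaves and 360° in the form it reaches. C7-N5 reads 1.44 Å in the transition state, against 1.36 Å in the form it leaves and 1.37 Å in the form it reaches. At the saddle point C7-O3 measures 1.19 Å; it is 1.21 Å in the form it leaves and 1.21 Å in the form it reaches. At the transition state the contact H5···O2 stands at 2.5 Å; it is 2.1 Å in the form it leaves and 3.8 Å in the form it reaches. A turn about C4-N5 comes with the motion, and a turn about C7-C1 comes with the motion.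

The scale is gas-phase electronic energy, from the starting form. The path crosses a saddle point 14.4 kcal/mol above the start. One initial conformer stands behind the barrier. The second minimum sits 1.8 kcal/mol above the first. OrbMol v2 approximates ωB97M-V/def2-TZVPD. The same profile holds a barrier of 12.6 kcal/mol for the way back. Just one of the two paths over the top was calculated.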